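`C/[C:9](O)=[N:2]/[C:4](O)=[CH:3]\C`

How far, and which way, is the barrier of a step like this one corrected, and what margin do I keep on a further step?

Start with the drawing: a hydroxyl group and a methyl group sit on C9, a hydroxyl group sits on C4, a methyl group and one hydrogen sit on C3, and N2 stands between C9 and C4, bearing no hydrogen: `C/[C:9](O)=[N:2]/[C:4](O)=[CH:3]\C>>C[C:9]1(O)[N:2]2[C:4]1(O)[CH:3]2C`.

A carbon-carbon bond forms, a carbon-nitrogen bond forms, a carbon-carbon double bond becomes a single bond and a carbon-nitrogen double bond becomes a single bond: this step and the other members of its class, steps that start from one molecule, taken from a public data set and computed anew, share this pattern of bonds.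

Of a structure only the changing bonds, and which of them have an atom in common, decide on membership; 9 non-hydrogen atoms is the largest member's size.

The reactant is an open chain. C9 carries a double bond to N2, N2 a single bond to C4, and C4 a double bond to C3. In the step the chain closes on itself at two places. C4-C9 forms, joining the two carbons that bear the hydroxyl groups. C3-N2 forms, joining the carbon with the hydrogen to the nitrogen. C4-C3 drops to a single bond, and C9-N2 drops to a single bond. The product is a bicycle of two three-membered rings that share the N2-C4 bond, one ring completed by C9 and the other by C3. N2 now has three single bonds to carbon, C4 bears its hydroxyl group and three ring bonds, C9 bears its hydroxyl and methyl groups and two ring bonds, and C3 bears its methyl group, its hydrogen and two ring bonds.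

One level throughout, B3LYP-D3(BJ)/def2-SVP, gas phase, geometries and harmonic frequencies included; in this class one molecule passes through the saddle point; each barrier is taken from the minimum at the reactant end of the path.

The energy that vibrations keep at absolute zero, the zero-point energy, differs between starting point and saddle point: that difference is added to the electronic barrier.

This step's barrier is 88.2 kcal/mol in electronic energy and 85.8 kcal/mol with zero-point energy: a correction of -2.4 kcal/mol.

77 steps counted for the class: a median correction of -1.9 kcal/mol, four in five between -2.8 kcal/mol and -0.5 kcal/mol; this step's correction lies inside that range.

For a further step of the class: its electronic barrier less 1.9 kcal/mol, margin 1.4 kcal/mol: enough in at least four of five counted steps.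

Here: 88.2 kcal/mol less 1.9 kcal/mol leaves 86.3 kcal/mol, against 85.8 kcal/mol computed: 0.5 kcal/mol apart, inside the margin.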